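Look at the bonds before anything else. In `C=[CH:4][N:8](C)[C:2](=O)[NH2:7]` the nitrogen N8 carries the vinyl carbon C4, a methyl group and the carbonyl carbon C2, and C2 in turn carries the amino nitrogen N7. The products are `C[N:8]=[C:2]=O` and `C=[CH:4][NH2:7]`. What has to happen? N7-C4 forms. N8-C4 breaks. C2-N7 breaks. And N8-C2 rises to a double bond, as you can read from the drawn product. The amino group and the vinyl carbon end up joined, while the methyl nitrogen keeps the carbonyl carbon.

Which atoms take part? They are C4, N8, C2 and N7, and at the saddle point these reacting atoms form a ring of four atoms.

The saddle point and the minima on both sides of it were optimised at B3LYP-D3(BJ)/def2-SVP in the gas phase. Every other level you will meet here is a single point on those geometries. Here are the questions for today. How high is the barrier of this step? What does each of the other levels make of it? What does each say of the reaction energy?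

You need one convention in hand: unless something else is named, an energy here is an electronic energy at B3LYP-D3(BJ)/def2-SVP in the gas phase, and a barrier is counted from the minimum at the reactant end of the path.

Now the barriers. As the calculations have it, on the geometries optimised at B3LYP-D3(BJ)/def2-SVP, the saddle point's and those of the minima on both sides, the barrier in electronic energy above the minimum at the reactant end of the path in the gas phase comes to 69.6 kcal/mol at B3LYP-D3(BJ)/def2-SVP, 69.2 kcal/mol at B3LYP/def2-SVP and 69.1 kcal/mol at ωB97M-V/def2-TZVP.

Next, the reaction energies, one level at a time. The geometry's own level yields a 17.5 kcal/mol reaction energy in electronic energy between the minima at the two ends of the path at B3LYP-D3(BJ)/def2-SVP in the gas phase. The single point with the same basis set returns a 15.6 kcal/mol reaction energy in electronic energy between the minima at the two ends of the path at B3LYP/def2-SVP//B3LYP-D3(BJ)/def2-SVP in the gas phase. For the remaining level you find an 18.5 kcal/mol reaction energy in electronic energy between the minima at the two ends of the path at ωB97M-V/def2-TZVP//B3LYP-D3(BJ)/def2-SVP in the gas phase.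

How do the barriers compare with the one at the geometry's own level? Take the levels in the same order. Set against B3LYP-D3(BJ)/def2-SVP, B3LYP/def2-SVP//B3LYP-D3(BJ)/def2-SVP moves the barrier, counted from the minimum at the reactant end of the path, by 0.5 kcal/mol, which counts as about the same, both in electronic energy in the gas phase. Set against B3LYP-D3(BJ)/def2-SVP, ωB97M-V/def2-TZVP//B3LYP-D3(BJ)/def2-SVP moves the barrier, counted from the minimum at the reactant end of the path, by 0.5 kcal/mol, which counts as about the same, both in electronic energy in the gas phase.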